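On seeing the structures, the forecaster pictured a silyl group that would swing from one oxygen to the other. You can follow that thought on the drawing: `C/[C:6](=[CH:9]/[C:5](=[O:1])C(C)C)[O:8][SiH:3](C)C` goes to `C[C:6](=[O:8])/[CH:9]=[C:5](\[O:1][SiH:3](C)C)C(C)C`. In the reactant, Si3 is bonded to O8, and O1 is the carbonyl oxygen on C5, the carbon that carries the isopropyl group. Silicon also carries two methyl groups and a hydrogen.

What has to change? O1-Si3 forms and O8-Si3 breaks. C5-C9 rises to a double bond, and so does C6-O8. O1-C5 drops to a single bond, and so does C9-C6.

Now put yourself in the forecaster's place, with nothing but these drawings. What would the saddle point look like? The forecaster reasoned that silicon would be held by both oxygens at once.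

And how high would the barrier be? The forecaster judged that silicon with two methyl groups and a hydrogen would reach five-coordination cheaply. It reasoned that silicon would accept the extra coordination readily and that the oxygens would be good donors. It inferred a figure for the barrier from these points.

What about the two bonds to silicon? The forecaster expected both to stretch past a normal silicon-oxygen single bond to similar lengths. It expected O1-Si3 to stay slightly longer than O8-Si3.

Where on the path should the saddle point stand? The forecaster reasoned that the bond lost and the bond gained were the same kind of bond, so the two sides should lie close in energy. It concluded that the transition state should be central.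

Now open the calculation, and take the bonds to silicon. The breaking bond starts out as O8-Si3 measuring 1.72 Å at the reactant end of the path. The optimised structure then has O8-Si3 measuring 1.92 Å at the transition state. The forecast of 1.92 Å for O8-Si3 is exactly the calculated value and counts as a hit.

Turn to the other oxygen. The saddle point has O1-Si3 measuring 1.93 Å. The forecast of 1.97 Å for O1-Si3 is 0.04 Å longer than the calculated value and counts as a hit. O1-Si3 at the transition state, 1.93 Å, and O8-Si3, 1.92 Å, are about the same. The path ends with O1-Si3 measuring 1.72 Å at the product end of the path.

So how high is the climb? For the energies, the level is ωB97M-V/def2-TZVP//B3LYP-D3(BJ)/def2-SVP in the gas phase and the energies are given in electronic energy, unless something else is named; a barrier is counted from the reactant at its lowest located minimum. Set the two sides against each other and you get a -0.3 kcal/mol reaction energy in electronic energy between the separate, relaxed molecules of the two sides at ωB97M-V/def2-TZVP//B3LYP-D3(BJ)/def2-SVP in the gas phase. For the climb itself, the calculation gives a 6.2 kcal/mol barrier in electronic energy above the reactant at its lowest located minimum at ωB97M-V/def2-TZVP//B3LYP-D3(BJ)/def2-SVP in the gas phase. The blind forecast of 18.0 kcal/mol for the barrier in electronic energy above the reactant at its lowest located minimum at ωB97M-V/def2-TZVP//B3LYP-D3(BJ)/def2-SVP in the gas phase lies 11.8 kcal/mol over the calculated value.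

That leaves the look of the saddle point. How far have the bonds come? For this question, the bond orders are of Wiberg's kind, in the IAO basis and the charges are IAO charges, at B3LYP-D3(BJ)/def2-SVP. Silicon is held by O1-Si3 with a bond order of 0.46 at the transition state and O8-Si3 with a bond order of 0.46. O1-Si3 has covered 61% of the way to its product bond order, and O8-Si3 has covered 37% of the way to its product bond order.

What do you find along the chain between the oxygens? The computed structure has C5-C9 with a bond order of 1.35 and C9-C6 with a bond order of 1.36. Beside them stand C6-O8 with a bond order of 1.39 and O1-C5 with a bond order of 1.41.

Look at the oxygens as well. The calculation assigns a charge of -0.54 e on O8 at the reactant end of the path and a charge of -0.47 e on O8 at the transition state. Across the chain you have a charge of -0.46 e on O1 at the reactant end of the path and a charge of -0.47 e on O1 at the transition state.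

Now bring the two bonds to silicon back into view. On average the two forming and breaking bonds stand at 49% of their change in bond order, and the structure has a synchronicity of 0.76 at the transition state. The blind forecast that the transition state would be central holds: the saddle point is central.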